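Two bonds have to be made in `Br[C:4]#[N+:2][O-:5].C1C[CH:9]=[C:6](C2OCCO2)C1>>Br[C:4]1=[N:2][O:5][C@H:9]2CCC[C@@:6]12C1OCCO1`: C4-C6 and O5-C9. No bond is drawn as broken. C6-C9 drops to a single bond, and C4-N2 is drawn as a triple bond on the left and as a double bond on the right. As drawn, from left to right, this step is a 1,3-dipolar cycloaddition of a nitrile oxide to an alkene.

In `[O-:5][N+:2]#[C:4]Br`, C4 carries the bromine and is joined to N2, which is joined in turn to O5. As drawn, N2 bears a formal positive charge and O5 a formal negative charge. The other reactant, `[CH:9]1=[C:6](C2OCCO2)CCC1`, is a five-membered carbocycle with one double bond in the ring. That double bond is C6-C9. C9 carries a hydrogen, and C6 carries a substituent attached through a carbon that bears two ring oxygens. That substituent is itself a five-membered ring. The two ends of the nitrile oxide each find a partner in the alkene: C4 at C6, and O5 at C9. N2 gains no new neighbour.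

The product `Br[C:4]1=[N:2][O:5][C@H:9]2CCC[C@@:6]12C1OCCO1` holds a new five-membered ring with one nitrogen and one oxygen, fused to the carbocycle. The bond shared by the two rings is C6-C9. C6 now has four carbon neighbours and no hydrogen, and both C6 and C9 are drawn as stereocentres.

For the path itself, bond orders are Wiberg bond orders in the IAO basis. The setting, unless another is named: electronic energy, B3LYP-D3(BJ)/def2-SVP, the gas phase, with a barrier measured from the complex of the two partners.

Where does the transition state lie? The transition state is reached at 26% of the stretch of the path in which the bonds change. And how far have the two new bonds come there? The two forming bonds have made 21% of their change in bond order at the transition state, on average: by that measure (under 40% early, over 60% late) it is early; where it lies on the way, in per cent of the stretch, is another measure. How high is this transition state? The calculation assigns it a 9.8 kcal/mol barrier in electronic energy above the complex of the two partners at B3LYP-D3(BJ)/def2-SVP in the gas phase. A second evaluation on the same geometry gives a 13.4 kcal/mol barrier in electronic energy above the complex of the two partners at ωB97M-V/def2-TZVP//B3LYP-D3(BJ)/def2-SVP in the gas phase.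

Along the path the bonds change in one stage. The atoms to look at are C4 and C6 on one side, O5 and C9 on the other. At 25% of the stretch of the path in which the bonds change, the electronic energy at B3LYP-D3(BJ)/def2-SVP in the gas phase is 9.8 kcal/mol above the complex of the two partners, with C4-C6 at 2.34 Å (bond order 0.21), O5-C9 at 2.43 Å (0.17). Then the same two pairs, C4 with C6 and O5 with C9, come up for a second look. At 75% of that stretch the energy is -17.8 kcal/mol, with C4-C6 at 1.73 Å (bond order 0.83), O5-C9 at 1.93 Å (0.66). From the point at 75% of that stretch the energy has 33.0 kcal/mol yet to fall to the minimum at the product end of the path. The calculation gives a reaction energy of -50.8 kcal/mol in electronic energy between the minima at the two ends of the path at B3LYP-D3(BJ)/def2-SVP in the gas phase. B3LYP-D3(BJ)/def2-SVP puts this step's reaction energy too high: on the same geometries ωB97M-V/def2-TZVP gives -59.4 kcal/mol.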